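`N#Cc1cccc([C@:2]23O[C@H:7]([CH:6]=[CH:1]2)[C:9](C(F)(F)F)=[C:3]3C(F)(F)F)c1>>N#Cc1cccc(-[c:2]2o[cH:7][c:9](C(F)(F)F)[c:3]2C(F)(F)F)c1.[CH:1]#[CH:6]`

`FC(F)[C@@:2]12O[C@@H:7]([CH:6]=[CH:1]1)[C:9](C(F)(F)F)=[C:3]2C(F)(F)F>>FC(F)[c:2]1o[cH:7][c:9](C(F)(F)F)[c:3]1C(F)(F)F.[CH:1]#[CH:6]`

Read from left to right, both reactions drawn here are of one class: each is a retro-Diels-Alder loss of an alkyne from a 7-oxanorbornadiene to a furan.

The single change between the two structures is the group on C2: the 3-cyanophenyl member carries a benzene ring there, attached through one ring carbon and bearing a cyano group at the meta position, and the difluoromethyl member carries a difluoromethyl group. The rest of the two reactants is identical. Each is a bicyclic molecule with C2 and C7 as bridgeheads. Three bridges join these two atoms: a single oxygen atom, the C1 and C6 pair joined by a double bond, and the C3 and C9 pair joined by a double bond, with C3 bound to C2 and C9 bound to C7. C3 and C9 each bear a trifluoromethyl group; C1, C6 and C7 each bear a hydrogen atom. In both reactions C2-C1 and C7-C6 break. Neither reaction joins two atoms that were unbonded. C3-C9 drops to a single bond, and C2-C3 and C9-C7 gain double-bond character. C6-C1, drawn double in the reactant, is drawn triple in the product. The varied group therefore stands directly on C2, an atom that loses a bond, and it remains there in the product. Each reaction gives acetylene, made of C1 and C6, and a furan whose ring holds C2, the oxygen atom, C7, C9 and C3.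

Both kinds of energy are computed on one set of geometries, optimised at B3LYP-D3(BJ)/def2-SVP, with the harmonic frequencies from there; two barriers that lie 1.0 kcal/mol or less apart count as too close to call; every barrier below is computed at B3LYP-D3(BJ)/def2-SVP in the gas phase; both members' barriers are counted from the reactant at its lowest located minimum; the free energies are for 298.15 K, each molecule taken as an ideal gas at 1 atm. In electronic energy the calculation gives 34.3 kcal/mol for the 3-cyanophenyl member and 37.0 kcal/mol for the difluoromethyl member: the two lie 2.7 kcal/mol apart, and the 3-cyanophenyl member has the lower barrier. In free energy one finds a barrier of 31.5 kcal/mol for the 3-cyanophenyl member and of 33.4 kcal/mol for the difluoromethyl member, a gap of 1.9 kcal/mol with the 3-cyanophenyl member as the lower. The change from electronic energy to free energy moves the 3-cyanophenyl member's barrier by -2.8 kcal/mol and the difluoromethyl member's by -3.6 kcal/mol; the gap, the difluoromethyl member's barrier less the 3-cyanophenyl member's, goes from +2.7 kcal/mol to +1.9 kcal/mol: a move of 0.8 kcal/mol. Over 202 counted pairs, made of 157 reactions of this class, barriers move by 3.7 kcal/mol in the median, gaps by 0.2 kcal/mol, each taken without its sign; in eight of ten pairs the gap moves by 0.5 kcal/mol at most; the order that is called in electronic energy, in 95 pairs, stands in free energy in 82, is turned round in none and is too close to call in 13; this pair is among those counted. Where a further pair of the class comes in, carry the gap over from electronic energy to free energy unchanged and allow 0.5 kcal/mol, which covers eight cases of ten; a single barrier is another matter: its median move, 3.7 kcal/mol, is at least twice the gap's, 0.2 kcal/mol; what is counted is what the change of the kind of energy does to a pair's gap, not the error of the harmonic treatment. The gap of this pair moves by 0.8 kcal/mol, which lies beyond the 0.5 kcal/mol that covers eight cases of ten; the 3-cyanophenyl member has the lower barrier in electronic energy and in free energy alike: the order holds.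

How often such an estimate holds was counted on some computed cases of the class; for further cases it may hold less often.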